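How high is the barrier of this step, and from where do I count it?

Let us begin with the drawing, before any energy: `C[N:8](C)C.CC[C@@H](C)[CH2:4][Br:9]>>CC[C@@H](C)[CH2:4][N+:8](C)(C)C.[Br-:9]`. N8 carries three methyl groups and nothing else. C4 is a methylene carbon. It holds Br9 on one side, and on the other it is joined to a carbon that bears a methyl group, an ethyl group and a hydrogen. Comparing the two sides of the arrow, N8-C4 forms and C4-Br9 breaks. Two neutral molecules go in; a cation with a positive nitrogen and a bromide anion come out.

As drawn, from left to right, this step is a Menshutkin reaction (an amine with an alkyl halide).

Here is how a blind forecaster reasoned from these structures. The forecaster pictured N8 attacking C4 from the backside and expelling Br9 in a single displacement. The forecaster argued that the branched carbon beside C4 would raise the barrier somewhat since the entering amine would have to thread past its substituents. The forecaster reasoned that the three methyl groups on N8 would add to that cost. It thought bromide a good leaving group and expected the C4-Br9 bond to stretch readily. The forecaster expected the polar medium to lower both the barrier and the reaction energy. The forecaster reasoned that the separated ions would lie below the neutral reactants but not by a great deal.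

Now for the numbers, and for that we need a convention: unless something else is named, an energy here is an electronic energy at ωB97M-V/def2-TZVP on geometries from B3LYP-D3(BJ)/ma-def2-SVP (with p functions on hydrogen) in a conductor-like polarizable continuum model of acetonitrile, and a barrier is counted from the separated molecules; the geometries were optimised in that medium too. Counted that way, the calculation arrives at a barrier of 11.9 kcal/mol in electronic energy above the separated molecules at ωB97M-V/def2-TZVP//B3LYP-D3(BJ)/ma-def2-SVP (with p functions on hydrogen) in a conductor-like polarizable continuum model of acetonitrile. On the height of the climb: the blind forecast of 24.0 kcal/mol for the barrier in electronic energy above the separated molecules at ωB97M-V/def2-TZVP//B3LYP-D3(BJ)/ma-def2-SVP (with p functions on hydrogen) in a conductor-like polarizable continuum model of acetonitrile came out 12.1 kcal/mol too high.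

You asked where the count starts, so let us take that next. Starting from the complex, the same saddle point stands at a barrier of 14.5 kcal/mol in electronic energy above the complex of the two partners at ωB97M-V/def2-TZVP//B3LYP-D3(BJ)/ma-def2-SVP (with p functions on hydrogen) in a conductor-like polarizable continuum model of acetonitrile. Counted from the complex of the two partners the barrier in electronic energy at B3LYP-D3(BJ)/ma-def2-SVP (with p functions on hydrogen) in a conductor-like polarizable continuum model of acetonitrile is 2.9 kcal/mol higher than counted from the separated molecules. One caution: in a basis of this size each partner borrows the other's basis functions once the two are close, which lowers the complex and the transition state by a few kcal/mol against the separated molecules (basis-set superposition).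

Now hold the geometries fixed and ask how the number moves when only the level of theory changes. With the saddle point and the minima on both sides kept as optimised at B3LYP-D3(BJ)/ma-def2-SVP (with p functions on hydrogen), the barrier in electronic energy above the separated molecules in a conductor-like polarizable continuum model of acetonitrile comes to 6.4 kcal/mol at B3LYP-D3(BJ)/ma-def2-SVP (with p functions on hydrogen), 7.5 kcal/mol at B3LYP-D3(BJ)/def2-TZVP, 12.2 kcal/mol at M06-2X/def2-TZVP and 11.9 kcal/mol at ωB97M-V/def2-TZVP.

The last thing to vary is the medium around the molecules. Going from the gas phase to a conductor-like polarizable continuum model of dichloromethane at B3LYP-D3(BJ)/ma-def2-SVP (with p functions on hydrogen), both on the geometries optimised in a conductor-like polarizable continuum model of acetonitrile, in electronic energy, lowers the barrier, counted from the separated molecules, by 6.8 kcal/mol. Next, going from the gas phase to a conductor-like polarizable continuum model of acetonitrile at B3LYP-D3(BJ)/ma-def2-SVP (with p functions on hydrogen), both on the geometries optimised in a conductor-like polarizable continuum model of acetonitrile, in electronic energy, lowers the barrier, counted from the separated molecules, by 7.8 kcal/mol. Then, going from the gas phase to a conductor-like polarizable continuum model of water at B3LYP-D3(BJ)/ma-def2-SVP (with p functions on hydrogen), both on the geometries optimised in a conductor-like polarizable continuum model of acetonitrile, in electronic energy, lowers the barrier, counted from the separated molecules, by 8.0 kcal/mol.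

That leaves the question of where the step leads. The step shows a reaction energy of -26.3 kcal/mol in electronic energy between the minima at the two ends of the path at ωB97M-V/def2-TZVP//B3LYP-D3(BJ)/ma-def2-SVP (with p functions on hydrogen) in a conductor-like polarizable continuum model of acetonitrile. The path shows a reaction energy of -27.0 kcal/mol in electronic energy between the minima at the two ends of the path at B3LYP-D3(BJ)/ma-def2-SVP (with p functions on hydrogen) in a conductor-like polarizable continuum model of acetonitrile. The two sides show a reaction energy of -23.0 kcal/mol in electronic energy between the separate, relaxed molecules of the two sides at ωB97M-V/def2-TZVP//B3LYP-D3(BJ)/ma-def2-SVP (with p functions on hydrogen) in a conductor-like polarizable continuum model of acetonitrile. The blind forecast of -8.0 kcal/mol for the reaction energy in electronic energy between the separate, relaxed molecules of the two sides at ωB97M-V/def2-TZVP//B3LYP-D3(BJ)/ma-def2-SVP (with p functions on hydrogen) in a conductor-like polarizable continuum model of acetonitrile came out 15.0 kcal/mol too high.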